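Start with the ring of six atoms in which the bonds change, and read it off the reaction as drawn: `O=[N+]([O-])/[CH:9]=[CH:3]/[CH:8]=[CH2:6].C[C:5](C(=O)C(F)(F)F)=[CH2:7]>>C[C@:5]1(C(=O)C(F)(F)F)[C@H:9]([N+](=O)[O-])[CH:3]=[CH:8][CH2:6][CH2:7]1`. As drawn, from left to right, this step is a Diels-Alder reaction. Walk round that ring with me: C9, C3, C8 and C6 belong to the partner with the nitro group, and C7 and C5 belong to the partner with the trifluoroacetyl group. Which bonds are new? Two bonds form, C6-C7 and C9-C5. And the others? C8-C3 rises to a double bond, while C3-C9, C6-C8 and C7-C5 drop to single bonds. C9 keeps its nitro group and C5 keeps its methyl and trifluoroacetyl groups, so the product is a six-membered ring with one carbon-carbon double bond. The transition state of this step is exo.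

Now, how high is the barrier? And what becomes of that number when you change the kind of energy, or the point where the count starts? Let us fix the convention: unless something else is named, an energy here is an electronic energy at ωB97M-V/def2-TZVP on geometries from B3LYP-D3(BJ)/def2-SVP in the gas phase and a barrier is counted from the separated molecules. On that footing, the saddle point has a barrier of 18.0 kcal/mol in electronic energy above the separated molecules at ωB97M-V/def2-TZVP//B3LYP-D3(BJ)/def2-SVP in the gas phase.

What comes next, beyond the bare electronic energy? The same saddle point carries a barrier of 19.7 kcal/mol in electronic energy with zero-point energy above the separated molecules at ωB97M-V/def2-TZVP//B3LYP-D3(BJ)/def2-SVP in the gas phase. Enthalpy is the next stop, with a barrier of 19.0 kcal/mol in enthalpy above the separated molecules at ωB97M-V/def2-TZVP//B3LYP-D3(BJ)/def2-SVP in the gas phase. Free energy then brings a barrier of 33.7 kcal/mol in free energy (harmonic, 1 atm) above the separated molecules at ωB97M-V/def2-TZVP//B3LYP-D3(BJ)/def2-SVP in the gas phase.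

You also have a choice for the soft vibrations. The treatment of low modes after Grimme gives each vibration an entropy between that of a harmonic oscillator and that of a free rotor, the softer the vibration, the closer to the rotor, while zero-point energy and enthalpy stay harmonic. With that treatment you get a barrier of 34.3 kcal/mol in free energy (low modes after Grimme, 1 atm) above the separated molecules at ωB97M-V/def2-TZVP//B3LYP-D3(BJ)/def2-SVP in the gas phase.

And the standard state? The harmonic treatment now gives a barrier of 31.8 kcal/mol in free energy (harmonic, 1 M) above the separated molecules at ωB97M-V/def2-TZVP//B3LYP-D3(BJ)/def2-SVP in the gas phase. The treatment after Grimme gives a barrier of 32.5 kcal/mol in free energy (low modes after Grimme, 1 M) above the separated molecules at ωB97M-V/def2-TZVP//B3LYP-D3(BJ)/def2-SVP in the gas phase.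

Until now, every count began at the separated molecules. Where else can it begin? The two partners form a complex, and from there the calculation has a barrier of 19.3 kcal/mol in electronic energy above the complex of the two partners at ωB97M-V/def2-TZVP//B3LYP-D3(BJ)/def2-SVP in the gas phase. The same zero in harmonic free energy gives a barrier of 23.1 kcal/mol in free energy (harmonic, 1 atm) above the complex of the two partners at ωB97M-V/def2-TZVP//B3LYP-D3(BJ)/def2-SVP in the gas phase. With the low modes after Grimme, you find a barrier of 22.0 kcal/mol in free energy (low modes after Grimme, 1 atm) above the complex of the two partners at ωB97M-V/def2-TZVP//B3LYP-D3(BJ)/def2-SVP in the gas phase.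

How far apart do the two zeros lie? Counted from the complex of the two partners the barrier in electronic energy at B3LYP-D3(BJ)/def2-SVP in the gas phase is 4.3 kcal/mol higher than counted from the separated molecules. Keep basis-set superposition in mind: with a double-zeta basis, partners that sit close use each other's basis functions, so the complex and the saddle point both come out a few kcal/mol too low relative to the separated molecules.

Where does the step lead? The step has a reaction energy of -37.0 kcal/mol in electronic energy between the minima at the two ends of the path at ωB97M-V/def2-TZVP//B3LYP-D3(BJ)/def2-SVP in the gas phase. The calculation also has a reaction energy of -32.3 kcal/mol in electronic energy between the minima at the two ends of the path at B3LYP-D3(BJ)/def2-SVP in the gas phase.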